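`O=C1CC/[N+:8](=[CH:5]/c2ccccc2)[N-:1]1.C[CH:7]=[O:6]`

Both reactions keep the same five-membered ring, with its carbonyl group, its two methylene groups and its two adjacent nitrogens, and both meet the same partner, `C[CH:7]=[O:6]`. In the ring, N1 carries the formal negative charge and N8 the formal positive charge, and N8 is double-bonded to C5, outside the ring. The partner brings its carbonyl carbon C7 and oxygen O6. Here is the reaction of the phenyl member, with labels: `O=C1CC/[N+:8](=[CH:5]/c2ccccc2)[N-:1]1.C[CH:7]=[O:6]>>C[C@@H:7]1[N:1]2C(=O)CC[N:8]2[C@H:5](c2ccccc2)[O:6]1`. Here is that of the cyclopropyl member: `O=C1CC/[N+:8](=[CH:5]/C2CC2)[N-:1]1.C[CH:7]=[O:6]>>C[C@@H:7]1[N:1]2C(=O)CC[N:8]2[C@H:5](C2CC2)[O:6]1`.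

Reading the drawings, two bonds form in each: C5-O6 and N1-C7. C5-N8 drops to a single bond, and O6-C7 drops to a single bond. A new ring closes through C5, O6, C7, N1 and N8. One thing differs: the group on C5, phenyl in one reaction and cyclopropyl in the other. That group is attached directly to an atom where a new bond forms, which puts it right at the reacting centre.

What has to be known? How high is each barrier? Do the new bonds have the same lengths at the two transition states? Do the reacting atoms carry the same charges there? Where does each step end?

Energies need a convention: the level is ωB97M-V/def2-TZVP//B3LYP-D3(BJ)/def2-SVP in the gas phase, the energies are given in electronic energy and a barrier is counted from the separated molecules, unless something else is named. On the question of the barrier, the calculation says that from the cyclopropyl member to the phenyl member the barrier in electronic energy above the separated molecules at ωB97M-V/def2-TZVP//B3LYP-D3(BJ)/def2-SVP in the gas phase goes up by 1.9 kcal/mol, from 4.6 kcal/mol to 6.5 kcal/mol.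

Two barriers are two energies, and the structures behind them still have to be inspected. Both members pass through an exo transition state. The terms for charge need fixing too: bond orders are Wiberg bond orders in the IAO basis and charges are IAO charges, at B3LYP-D3(BJ)/def2-SVP. The changed group stands on C5. The bond to ask about is then C5-O6: how long is it in each member? Then comes N1-C7, at the other end of the ring being made: how long is that one? And what charge sits on C5, and on N1, O6 and C7? In the optimised structures, the two members are about the same in the C5-O6 distance, the N1-C7 distance, the charge on C5, the charge on N1, the charge on O6 and the charge on C7, all at the transition state.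

How far along the path does each transition state stand? As computed, the transition state is central in both members.

That leaves the end of the step, the finished bicyclic product with N1 and N8 shared by its two rings. How do the two members compare there? The calculation finds that the reaction energy in electronic energy between the separate, relaxed molecules of the two sides at ωB97M-V/def2-TZVP//B3LYP-D3(BJ)/def2-SVP in the gas phase for the phenyl member, -24.4 kcal/mol, is higher than that for the cyclopropyl member, -26.9 kcal/mol.

One check remains for a sceptic: what do the barriers look like at the level of the geometries? Computed there, the barrier in electronic energy above the separated molecules at B3LYP-D3(BJ)/def2-SVP in the gas phase for the phenyl member, 6.9 kcal/mol, is higher than that for the cyclopropyl member, 4.2 kcal/mol.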